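`[CH:4]#[N+:3][S-:2].c1ccc([C:6](c2ncco2)=[O:7])cc1`

The bonds to be made are C4-O7 and S2-C6, between the labelled atoms of `[CH:4]#[N+:3][S-:2].c1ccc([C:6](c2ncco2)=[O:7])cc1>>c1ccc([C@@:6]2(c3ncco3)[S:2][N:3]=[CH:4][O:7]2)cc1`. As drawn, from left to right, this step is a 1,3-dipolar cycloaddition of a nitrile sulfide to a carbonyl group. On the left stand two molecules. The nitrile sulfide is a chain of three heavy atoms: C4 carries one hydrogen and a triple bond to N3, and N3 is singly bonded to S2, with a formal positive charge on N3 and a formal negative charge on S2. Its partner is a ketone whose carbonyl carbon C6 is double-bonded to O7 and carries two rings, a phenyl ring and an oxazole ring, the latter joined through the carbon that lies between its oxygen and its nitrogen. On the right stands one molecule, built on a five-membered ring of C4, N3, S2, C6 and O7. The new bond C4-O7 joins the end carbon of the nitrile sulfide to the carbonyl oxygen, and the new bond S2-C6 joins its sulfur to the carbonyl carbon. No pair of bonded atoms comes apart. What is gone is one bond from each multiple link: C4-N3, triple on the left, is drawn double on the right, and O7-C6 drops to a single bond. The product carries no formal charges. C6 now bears S2, O7, the phenyl ring and the oxazole ring, four different substituents, and is drawn as a stereocentre of one defined configuration. By reaction energy is meant the difference between the separate, relaxed molecules of the two sides; one set of geometries, optimised at B3LYP-D3(BJ)/def2-SVP, serves both levels; the comparison is of electronic energies in the gas phase. This step's reaction energy reads -19.7 kcal/mol at B3LYP/def2-SVP and -27.5 kcal/mol at B3LYP-D3(BJ)/def2-SVP, a shift of -7.8 kcal/mol. Within the class, over 63 counted steps, the median shift is -7.3 kcal/mol, with eight of ten between -9.4 kcal/mol and -5.6 kcal/mol; among those counted, this step lies inside that span. For a further step of this class, the class's rule gives that step's reaction energy at B3LYP-D3(BJ)/def2-SVP as the one at B3LYP/def2-SVP less 7.3 kcal/mol, with a margin of 2.1 kcal/mol, that span's farthest reach from its median; that margin is on the change of level alone. Worked on this step, -19.7 kcal/mol less 7.3 kcal/mol makes -27.0 kcal/mol; at B3LYP-D3(BJ)/def2-SVP the calculation gives -27.5 kcal/mol; the two values lie 0.5 kcal/mol apart, inside the margin. This step's reaction energy is better taken from ωB97M-V/def2-TZVP, which on the same geometries gives -35.8 kcal/mol.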